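A: `C[n:2]1[c:10](O)[c:5](N)[nH][c:6]1=O>>C/[N:2]=[C:10](\O)[C:5]1(N)N[C:6]1=O` is the first reaction, `NC(=O)C[N:9]1C[CH2:8]1>>NC(=O)C[NH+:9]1C[CH-:8]1` the second reaction. Do their two barriers keep their order and their distance from each other on the way from electronic energy to free energy?

B: Leave that open until the drawings have been read. Begin with the first reaction. What is its reactant?

A: `C[n:2]1[c:10](O)[c:5](N)[nH][c:6]1=O` is a single ring of five atoms, two nitrogens and three carbons. Going round it: N2 bears a methyl group, C10 a hydroxyl group, C5 an amino group. Then comes an unlabelled ring nitrogen with its hydrogen. Then comes C6 with a carbonyl oxygen, and C6 is joined back to N2.

B: And the product?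

A: `C/[N:2]=[C:10](\O)[C:5]1(N)N[C:6]1=O`. The five-membered ring is gone. C6-C5 forms and N2-C6 breaks. The carbonyl carbon C6 leaves the methylated nitrogen and attaches to the carbon that bears the amino group. The unlabelled ring nitrogen was joined to both C5 and C6 from the start. With the new bond these three atoms make a ring of three, and the carbonyl oxygen stays on C6.

B: What happens to the rest of the old ring?

A: N2 ends outside any ring and keeps its methyl group. N2-C10 rises to a double bond. C10-C5 drops to a single bond. C10 keeps its hydroxyl group and now hangs on C5 as a side chain. C5 ends with four single bonds: to the amino group, to C10, to the ring nitrogen and to C6.

B: Which atoms make up the reacting core?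

A: N2, C10, C5 and C6. At the transition state the reacting atoms form a ring of four atoms.

B: Now the second reaction.

A: `NC(=O)C[N:9]1C[CH2:8]1` is a ring of three atoms, one nitrogen and two carbons. N9 is the ring nitrogen, and it bears a methylene group that leads to a primary amide. C8 is one of the ring carbons, and H8 is one of its two hydrogens.

B: What changes?

A: The product is `NC(=O)C[NH+:9]1C[CH-:8]1`. C8-H8 breaks and N9-H8 forms. The hydrogen moves from a ring carbon to the ring nitrogen next to it. The three-membered ring stays closed and the amide side chain is drawn the same on both sides. N9 now has four bonds and a positive formal charge. C8 has three bonds and a negative formal charge. That pair of opposite charges on neighbouring ring atoms is what the start did not have.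

B: Where are the two alike, read off the drawings?

A: Both molecules carry a carbonyl group next to a nitrogen. A three-membered ring with one nitrogen appears in both: in the product of the first reaction, and on both sides of the second reaction. In each, one bond forms and one bond breaks.

B: And where do they part?

A: The first reaction rebuilds its ring skeleton among carbons and nitrogens, shifts a double bond, and is drawn free of formal charges throughout. The second reaction keeps its skeleton, moves one hydrogen, and ends with two formal charges. The substituents differ as well: methyl, hydroxyl and amino groups on one molecule, an amide chain on the other.

B: How does the pair sort by molecule count and by hydrogen?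

A: By the changing bonds, one or more of the bonds that form or break in the second reaction end at a hydrogen atom, in the first reaction none does; both start from one molecule and end as one.

B: From where are the barriers counted?

A: Each barrier is counted from the minimum at the reactant end of the path; all stand at ωB97M-V/def2-TZVP on geometries from B3LYP-D3(BJ)/def2-SVP in the gas phase. Zero-point and thermal terms come from the frequencies at B3LYP-D3(BJ)/def2-SVP, at 298.15 K.

B: Then each barrier in the five kinds of energy.

A: For the first reaction, in kcal/mol: 73.1 in electronic energy, 70.8 with zero-point energy, 70.7 as an enthalpy, 70.5 as a free energy (harmonic, 1 atm), 70.7 as a free energy (low modes after Grimme, 1 M). From electronic energy to free energy, the second reaction's barrier in kcal/mol reads 69.2, 65.9 (zero-point energy added), 66.0 (enthalpy), 65.6 (free energy, harmonic, 1 atm), 65.7 (free energy, low modes after Grimme, 1 M).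

B: What does the zero-point term do in each?

A: In the calculation, adding zero-point energy moves the second reaction's barrier by -3.3 kcal/mol and the first reaction's by -2.3 kcal/mol: the second reaction's step is the lower by 1.0 kcal/mol.

B: Which of the four steps moves each barrier most?

A: Along both series, in both reactions the step that moves the barrier most is zero-point energy: -2.3 kcal/mol in the first, -3.3 kcal/mol in the second.

B: How do these zero-point steps stand among other computed reactions of their kinds?

A: On the one side, -2.3 kcal/mol is the first reaction's zero-point step; the 4,114 computed reactions from one molecule with no hydrogen among the atoms whose bonds form or break have a median of -1.8 kcal/mol, with the first tenth at -3.3 kcal/mol and the last at -0.8 kcal/mol: it lies between the two tenths. On the other side, the second reaction's zero-point step, -3.3 kcal/mol, lies between the first and the last tenth of the 2,905 computed reactions from one molecule with a hydrogen among the atoms whose bonds form or break: median -3.7 kcal/mol, first and last tenth -5.5 kcal/mol and -2.6 kcal/mol.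

B: The final entry of each series also changes the standard state. What does that change do?

A: From 1 atm to 1 M neither free-energy barrier moves: in each reaction one species becomes one saddle point.

B: Back to the opening question, then.

A: From one end of the two series to the other, in electronic energy the first reaction's barrier is the higher by 3.9 kcal/mol, in free energy (low modes after Grimme, 1 M) by 5.0 kcal/mol: the gap has grown by 1.1 kcal/mol.

B: And how often does a pair of this kind behave this way in its zero-point steps?

A: Across the computed pairs, the zero-point step is the lower where a hydrogen is among the atoms whose bonds form or break, as in 82 of 100 pairs of this kind.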